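Student: When a paper quotes a barrier for this rearrangement, how far does that number depend on the level behind it?

Tutor: Let us start with the molecule itself, `N[C:5](=O)/[C:3](O)=[N:2]/O`. C3 carries a hydroxyl group and is doubly bonded to N2, and N2 carries a hydroxyl group of its own. The other neighbour of C3 is C5, the carbon of a primary amide group, with its carbonyl oxygen and its amino group. Now read the product, `[H]/[O+]=[C-:3]/[N:2](O)[C:5](N)=O`. The amide carbon C5 sits on N2 there. C3 keeps its oxygen and its link to N2, and it is drawn with a negative formal charge next to a positively charged oxygen that bears the hydrogen. Two bonds tell the whole step: C3-C5 breaks and C5-N2 forms. The amide group moves from C3 to the neighbouring atom N2, and at the saddle point the reacting atoms C3, C5 and N2 form a ring of three atoms.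

The structures of the saddle point and of the minima on either side of it were optimised at B3LYP-D3(BJ)/def2-SVP. Every other level only re-evaluates the energy on those structures. That leaves open questions. How high is the climb for moving the amide group across? What does each of the other levels make of the same saddle point? And what does each make of the energy of the product?

One convention before any energy: what follows is electronic energy at B3LYP-D3(BJ)/def2-SVP in the gas phase wherever nothing else is named, with each barrier counted from the minimum at the reactant end of the path. The geometry's own level yields a barrier in electronic energy above the minimum at the reactant end of the path at B3LYP-D3(BJ)/def2-SVP in the gas phase that comes to 69.8 kcal/mol. Going through the other levels one by one, the next comes out with a barrier in electronic energy above the minimum at the reactant end of the path at B3LYP/def2-SVP//B3LYP-D3(BJ)/def2-SVP in the gas phase that comes to 69.4 kcal/mol. Then we have a barrier in electronic energy above the minimum at the reactant end of the path at M06-2X/def2-TZVP//B3LYP-D3(BJ)/def2-SVP in the gas phase that comes to 68.4 kcal/mol. The remaining single point returns a barrier in electronic energy above the minimum at the reactant end of the path at ωB97M-V/def2-TZVP//B3LYP-D3(BJ)/def2-SVP in the gas phase that comes to 67.8 kcal/mol.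

Now the product end of the path. For the geometry's own level the calculation finds a 29.6 kcal/mol reaction energy in electronic energy between the minima at the two ends of the path at B3LYP-D3(BJ)/def2-SVP in the gas phase. The second level has a 29.6 kcal/mol reaction energy in electronic energy between the minima at the two ends of the path at B3LYP/def2-SVP//B3LYP-D3(BJ)/def2-SVP in the gas phase. After it stands a 28.2 kcal/mol reaction energy in electronic energy between the minima at the two ends of the path at M06-2X/def2-TZVP//B3LYP-D3(BJ)/def2-SVP in the gas phase. The list of reaction energies closes with a 28.0 kcal/mol reaction energy in electronic energy between the minima at the two ends of the path at ωB97M-V/def2-TZVP//B3LYP-D3(BJ)/def2-SVP in the gas phase.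

That brings us to your question, the shifts of the barrier, in the same order of levels. Set against B3LYP-D3(BJ)/def2-SVP, B3LYP/def2-SVP//B3LYP-D3(BJ)/def2-SVP moves the barrier, counted from the minimum at the reactant end of the path, by 0.4 kcal/mol, which counts as about the same, both in electronic energy in the gas phase. Set against B3LYP-D3(BJ)/def2-SVP, M06-2X/def2-TZVP//B3LYP-D3(BJ)/def2-SVP lowers the barrier, counted from the minimum at the reactant end of the path, by 1.4 kcal/mol, both in electronic energy in the gas phase. Set against B3LYP-D3(BJ)/def2-SVP, ωB97M-V/def2-TZVP//B3LYP-D3(BJ)/def2-SVP lowers the barrier, counted from the minimum at the reactant end of the path, by 2.0 kcal/mol, both in electronic energy in the gas phase.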